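In `[CH:6]#[N+:3][NH-:2].C[C:9](C)=[CH:8]C=O>>C[C:9]1(C)[NH:2][N:3]=[CH:6][C@@H:8]1C=O`, two methyl groups sit on C9, a formyl group and one hydrogen sit on C8, and C6 and N2 each carry one hydrogen as their sole substituent. As drawn, from left to right, this step is a 1,3-dipolar cycloaddition of a nitrile imine to an alkene. The nitrile imine is a chain of three heavy atoms, with C6 at one end, N3 in the middle and N2 at the other end. A triple bond joins C6 to N3, and a single bond joins N3 to N2. N3 bears a formal positive charge and N2 a formal negative charge, and the molecule as a whole is neutral. The alkene is an unsaturated aldehyde of five carbon atoms, in which the double bond between C8 and C9 stands directly next to the formyl carbon. C9 carries no hydrogen. Two bonds form in this step. C6-C8 forms between the end carbon of the nitrile imine and the alkene carbon that bears the formyl group. N2-C9 forms between the terminal nitrogen and the alkene carbon that bears the two methyl groups. C6-N3 drops to a double bond, and C8-C9 drops to a single bond. No bond breaks as drawn. The product has a new five-membered ring of C9, N2, N3, C6 and C8, and it carries no formal charge. In that ring, C9 now bears its two methyl groups beside N2, which keeps its hydrogen, and C8 is a stereocentre with the formyl group, drawn as a single configuration. Geometries from B3LYP-D3(BJ)/def2-SVP; on them electronic energies in the gas phase, barriers from the separated molecules. This step's barrier reads 3.2 kcal/mol at B3LYP-D3(BJ)/def2-SVP and 5.8 kcal/mol at B3LYP-D3(BJ)/def2-TZVP, a move by +2.6 kcal/mol. That move has a median of +2.6 kcal/mol in its class (173 steps computed alike) and runs from +2.1 kcal/mol to +3.9 kcal/mol in eight of ten: this step lies inside that span. For a next step of this class computed alike: add the class's median to the barrier at B3LYP-D3(BJ)/def2-SVP and allow for 1.3 kcal/mol: in eight of ten or more of these steps the sum lay that near the barrier at B3LYP-D3(BJ)/def2-TZVP. For this step too the sum came within the allowance: 5.8 kcal/mol, 0.0 kcal/mol from its barrier at B3LYP-D3(BJ)/def2-TZVP; without the median added the miss is 2.6 kcal/mol; this step is itself among the 173 steps counted.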